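`c1ccc(O[C:4](/[CH:9]=[CH:8]\[CH:6]=[CH2:3])=[CH2:1])cc1>>c1ccc(O[C:4]2=[CH:9][CH:8]=[CH:6][CH2:3][CH2:1]2)cc1`

`c1coc([C:4](/[CH:9]=[CH:8]\[CH:6]=[CH2:3])=[CH2:1])n1>>c1coc([C:4]2=[CH:9][CH:8]=[CH:6][CH2:3][CH2:1]2)n1`

One class holds both reactions shown: taken from left to right as drawn, either one is a 6 pi electrocyclic ring closure.

In the phenoxy member and the oxazol-2-yl member alike, the same six labelled carbon atoms, C1, C4, C9, C8, C6 and C3, make up the reacting unit. The left-hand side of each reaction is an open-chain triene, with double bonds at C4-C1, C9-C8 and C6-C3 and with methylene ends at C1 and C3. The right-hand side of each is a six-membered carbocycle, a cyclohexadiene, with double bonds at C9-C4 and C6-C8 and with C1 and C3 as neighbouring ring methylene carbons. The new bond is C3-C1, which forms and closes the ring. C6-C8 rises to a double bond, and C9-C4 rises to a double bond. C3-C6 drops to a single bond, C8-C9 drops to a single bond and C4-C1 drops to a single bond. The one group changed is the substituent on C4: a phenoxy group, bound through its oxygen, in the phenoxy member, and an oxazol-2-yl group, bound through the ring carbon between its oxygen and nitrogen, in the oxazol-2-yl member. On both sides the group stands directly on C4, itself an atom whose bonds change. C1, one end of the new bond, is bonded to C4 on both sides.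

The four numbers rest on the structures optimised at B3LYP-D3(BJ)/def2-SVP; a reaction energy is, for both members, the difference between the reactant and the product, each at its lowest located minimum, left-hand side subtracted from right-hand side; two reaction energies within 1.0 kcal/mol of each other are too close to call; otherwise the more negative one is named as the lower; the reaction energies compared are electronic ones, for the gas phase.

The phenoxy member has a reaction energy of -20.2 kcal/mol at M06-2X/def2-TZVP, the oxazol-2-yl member one of -23.2 kcal/mol; the difference comes to 3.0 kcal/mol, and the lower value belongs to the oxazol-2-yl member.

The reaction energies at ωB97M-V/def2-TZVP are -21.7 kcal/mol (the phenoxy member) and -24.5 kcal/mol (the oxazol-2-yl member): the oxazol-2-yl member is lower in reaction energy by 2.8 kcal/mol.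

Run the oxazol-2-yl member's reaction forwards and the phenoxy member's backwards, on paper: the energy of that exchange is the oxazol-2-yl member's reaction energy less the phenoxy member's.

From M06-2X/def2-TZVP to ωB97M-V/def2-TZVP, -1.5 kcal/mol is the shift of the phenoxy member's reaction energy and -1.3 kcal/mol that of the oxazol-2-yl member's; that takes the difference from -3.0 kcal/mol to -2.8 kcal/mol: a change of 0.2 kcal/mol.

For this class the count runs over 108 pairs, which draw on 88 reactions: signs aside, the median is 1.6 kcal/mol for a reaction energy's shift and 0.3 kcal/mol for a difference's change, and 0.5 kcal/mol bounds the change in eight pairs out of ten; a lower member can be named at M06-2X/def2-TZVP in 57 pairs: at ωB97M-V/def2-TZVP the same member is lower in 46, the other in none, and the call is too close in 11; this pair was itself counted.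

On a further pair from this class, take the difference as it stands at M06-2X/def2-TZVP and use that value at ωB97M-V/def2-TZVP: eight pairs out of ten stay within 0.5 kcal/mol; the ranking is kept in 46 of 57 ranked pairs; single reaction energies are shifted at least twice as much, 1.6 kcal/mol against 0.3 kcal/mol in the median; the counts compare one setting with the other and give no verdict on either level.

Held against that rule, this pair's difference changes by 0.2 kcal/mol, within the rule's 0.5 kcal/mol; at M06-2X/def2-TZVP as at ωB97M-V/def2-TZVP, the lower reaction energy belongs to the oxazol-2-yl member.

How often such an estimate holds was counted on some computed cases of the class; for further cases it may hold less often.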